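Question: in the rearrangement `C[CH2:8][N:9](O)[C:6](N)=[O:1]>>C[CH2:8][O:1]/[C:6](N)=[N:9]\O`, how high is the barrier, how long are the two changing bonds at the saddle point, and where does the saddle point lie between the two sides?

The forecaster thought at once of an ethyl group handed from nitrogen to oxygen within one molecule. Read off the drawn structures, the reactant `C[CH2:8][N:9](O)[C:6](N)=[O:1]` carries the methylene carbon C8 on N9, and the product `C[CH2:8][O:1]/[C:6](N)=[N:9]\O` carries it on O1. C8-N9 breaks and C8-O1 forms. N9 and O1 are both bonded to C6, so the reacting atoms C8, N9, C6 and O1 make a ring of four.

The forecaster reasoned that a saturated carbon would have to hold partial bonds to two heteroatoms at once inside this small ring. It reasoned that the angles of such a ring should be costly and that the cyclic array of electrons would offer no special stabilisation. The forecaster judged that the hydroxyl group on N9 might make the nitrogen a somewhat better leaving group, and that the amino group on C6 might make O1 somewhat more nucleophilic. It held that neither effect could offset the penalty of the four-centre arrangement, so a very high barrier was expected. On geometry, the forecaster argued that the tight ring should force the two partial bonds to much the same length, with the breaking bond expected to be marginally the longer one. The forecaster concluded that the transition state should be central.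

Now the geometry of the calculation. The saddle point shows C8-O1 at 2.16 Å and C8-N9 at 2.25 Å at the transition state. For the electronic side of the same picture, bond orders are Wiberg bond orders in the IAO basis and charges are IAO charges, at B3LYP-D3(BJ)/def2-SVP on the data set's geometries. The migrating carbon is held by a C8-O1 bond order of 0.35 at the transition state and a C8-N9 bond order of 0.35. The remaining two sides of the ring show an N9-C6 bond order of 1.37 and a C6-O1 bond order of 1.35. On how far each of the two bonds to C8 has come: C8-O1 has made 38% of its change in bond order, and C8-N9 has made 64% of its change in bond order. Set side by side, at the transition state, C8-O1 is less advanced than C8-N9. For the pair as a whole, the two forming and breaking bonds have made 51% of their change in bond order on average at the transition state, and the calculation gives a synchronicity of 0.74 at the transition state. The charges at the three atoms that exchange the ethyl group are a charge of -0.05 e on C8 at the transition state, a charge of -0.28 e on N9 and a charge of -0.51 e on O1.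

The remaining part of the question is the energy, and a convention is needed for it: what follows is electronic energy at B3LYP-D3/TZVP in the gas phase wherever nothing else is named, with each barrier counted from the reactant as the data set optimised it on its own. The energies are the RGD1 data set's own, at B3LYP-D3/TZVP; the set assigned the saddle point to this reaction with a trained classifier and reports no path followed from it at a DFT level; bond orders and charges are ours, at B3LYP-D3(BJ)/def2-SVP on the data set's geometries. The calculation gives a barrier of 67.5 kcal/mol in electronic energy at B3LYP-D3/TZVP in the gas phase (above the reactant as the data set optimised it on its own). Between the two sides it gives a reaction energy of 18.2 kcal/mol in electronic energy at B3LYP-D3/TZVP in the gas phase (between the molecules of the two sides, each as the data set optimised it on its own). For the back reaction it gives a 49.3 kcal/mol reverse barrier in electronic energy at B3LYP-D3/TZVP in the gas phase (above the product as the data set optimised it on its own).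

The verdicts follow, item by item. On the height of the climb: the blind forecast of 55.0 kcal/mol for the barrier in electronic energy at B3LYP-D3/TZVP in the gas phase (above the reactant as the data set optimised it on its own) came out 12.5 kcal/mol too low. On the forming bond: the blind forecast of 2.00 Å for C8-O1 at the transition state came out 0.16 Å too short. On the breaking bond: the forecast of 2.05 Å for C8-N9 came out 0.20 Å too short. On the place of the saddle point between the two sides: the blind forecast that the transition state would be central holds: the transition state is central.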